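`C[Si:9](C)(C)[C@@H:6]1[CH:8]=[CH:7][CH:1]=[C:4]1Cl>>C[Si:9](C)(C)[C:4]1(Cl)[CH:6]=[CH:8][CH:7]=[CH:1]1`

`C[Si:9](C)(C)[C@@H:6]1[CH:8]=[CH:7][CH:1]=[C:4]1c1ccco1>>C[Si:9](C)(C)[C:4]1(c2ccco2)[CH:6]=[CH:8][CH:7]=[CH:1]1`

As drawn, from left to right, either reaction is a [1,5]-sigmatropic shift of a silyl group around a cyclopentadiene ring.

The two structures differ in one group: C4 carries a chlorine atom in the chloro member and a furan ring, attached through the carbon next to its oxygen, in the 2-furyl member. Everything else is common to both. Each reactant is a cyclopentadiene, a five-membered carbon ring. Its atoms run C6, C8, C7, C1, C4 and back to C6. C6 is the saturated ring carbon; it bears one hydrogen and a trimethylsilyl group, attached through Si9. The ring double bonds are drawn at C7-C8 and C1-C4. In both members Si9-C4 forms and Si9-C6 breaks, which carries the silyl group across to the neighbouring ring atom. The varied group sits on C4, an atom that gains a bond, directly beside C6, the atom that loses one. In the ring, C6-C8 rises to a double bond and C1-C7 rises to a double bond, while C4-C1 drops to a single bond and C7-C8 drops to a single bond. C6 keeps its hydrogen and C4 keeps its group. Each product is again a cyclopentadiene, now with C4 as the saturated ring carbon, bearing the silyl group and the chlorine atom or furan ring.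

Which barrier is the lower is said only for gaps over 1.0 kcal/mol; both kinds of energy rest on the geometries computed at B3LYP-D3(BJ)/def2-SVP, and the harmonic frequencies are computed there too; the two barriers have the same kind of zero: the reactant at its lowest located minimum; every barrier below is computed at B3LYP-D3(BJ)/def2-SVP in the gas phase; the free energies are for 298.15 K, each molecule taken as an ideal gas at 1 atm. In electronic energy the calculation gives 19.0 kcal/mol for the chloro member and 17.4 kcal/mol for the 2-furyl member; the 2-furyl member's is the lower by 1.6 kcal/mol. The chloro member comes to a barrier of 19.6 kcal/mol in free energy, the 2-furyl member to one of 18.6 kcal/mol; at 1.0 kcal/mol apart the two are too close to call. The barriers move by +0.6 kcal/mol for the chloro member and by +1.2 kcal/mol for the 2-furyl member between electronic energy and free energy; the gap, the 2-furyl member's barrier less the chloro member's, goes from -1.6 kcal/mol to -1.0 kcal/mol: a move of 0.6 kcal/mol. With 132 pairs of 107 reactions of this class counted, a barrier's move has a median size of 0.5 kcal/mol, a gap's move one of 0.3 kcal/mol, and eight of ten gaps move by no more than 0.6 kcal/mol; 98 of the pairs have a gap that is called in electronic energy: in free energy the order is kept in 93 of these, turned round in none and too close to call in 5; this pair is among those counted. Turning to a further pair of the class, take the gap in electronic energy as the estimate of the gap in free energy, usually to within 0.6 kcal/mol; a single barrier moves further, though by less than twice as much: 0.5 kcal/mol in the median against 0.3 kcal/mol; these numbers are on the change of the kind of energy alone, not on how true the harmonic treatment is. This pair's gap moves by 0.6 kcal/mol, within the allowance of 0.6 kcal/mol; and the order that is called in electronic energy cannot be called in free energy.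

How often such an estimate holds was counted on some computed cases of the class; for further cases it may hold less often.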